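Notes to self on the hydrogen shift in `[OH:2][c:5]1[cH:1][cH:6][nH]n1`. Start with what the drawing shows. The reactant is a five-membered ring holding two neighbouring nitrogens and three carbons. C5 carries the hydroxyl group, O2 with H2 on it, and has a ring nitrogen on its other side. C1 sits next to C5 and bears one hydrogen. C6 comes next and is bonded to the nitrogen that carries a hydrogen. With labels, the reactant is `n1[nH][cH:6][cH:1][c:5]1[OH:2]` and the product is `N1=[C:5]([O-:2])[CH2:1][CH+:6]N1`.

What has to happen: O2-H2 breaks and C1-H2 forms, so H2 moves from the oxygen to the ring carbon one position over. In the product as drawn, C1 holds two hydrogens, O2 has a negative formal charge and C6 a positive one. At the saddle point O2, C5, C1 and H2 make a four-membered ring; C6 lies outside it.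

Now the blind forecast, made from the structures alone. The forecaster reasoned that a hydrogen bridging two atoms not bonded to each other would find the orbital it leaves and the orbital it enters poorly aligned. The forecaster argued that the product, with a saturated C1 and separated charges in a medium that offers nothing to stabilise them, should lie well above the reactant, so the barrier should be very large. The forecaster inferred from such a product that the transition state would be late. It reasoned that O2-H2 should stretch to let the hydrogen reach C1, so that O2-H2 would change before C1-H2. The forecaster pictured no resting place between the two ends, so the path should run in one stage.

Conventions, so I do not mix things up afterwards: barriers are counted from the minimum at the reactant end of the path; unless something else is named they are given in electronic energy, in the gas phase, at B3LYP-D3(BJ)/def2-SVP; bond orders are Wiberg bond orders in the IAO basis.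

Walking the path from the reactant end, the place to stop is where H2 hangs between its two partners. There, 50% into the stretch of the path in which the bonds change, the electronic energy at B3LYP-D3(BJ)/def2-SVP in the gas phase stands at 74.8 kcal/mol above the minimum at the reactant end of the path; C1-H2 is 1.42 Å long (bond order 0.35), O2-H2 is 1.40 Å long (0.34). Where is the top of the hill relative to that point? For the location, the blind forecast that the transition state would be late does not hold: judged by how far the bond changes have come, the transition state is central. On the sequence of the two bonds to H2, the forecast that O2-H2 would change before C1-H2 along the path stays open: the calculation does not settle it.

How high is the top? The path's own summit corresponds to a 75.3 kcal/mol barrier in electronic energy above the minimum at the reactant end of the path at B3LYP-D3(BJ)/def2-SVP in the gas phase. Single points on the same geometries yield a 77.1 kcal/mol barrier in electronic energy above the minimum at the reactant end of the path at ωB97M-V/def2-TZVP//B3LYP-D3(BJ)/def2-SVP in the gas phase. Regarding the height, the blind forecast of 70.0 kcal/mol for the barrier in electronic energy above the minimum at the reactant end of the path at B3LYP-D3(BJ)/def2-SVP in the gas phase came out 5.3 kcal/mol too low.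

Next thing to check is the product side, looking at how the former H2 sits on C1 and how distant O2 has become. Close to the end of the bond changes, 94% into the stretch of the path in which the bonds change, the electronic energy at B3LYP-D3(BJ)/def2-SVP in the gas phase stands at 50.5 kcal/mol above the minimum at the reactant end of the path; C1-H2 is 1.13 Å long (bond order 0.81), O2-H2 is 1.87 Å long (0.03).

Final item is the overall form of the profile. The blind forecast that the path would run in one stage holds: the path runs in one stage.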